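`C[C:4](C)([C:9]#[CH:8])[O:1][S@@:3](=O)Cc1ccccc1`

Two methyl groups sit on C4 and a benzyl group sits on S3 in the step `C[C:4](C)([C:9]#[CH:8])[O:1][S@@:3](=O)Cc1ccccc1>>C[C:4](C)=[C:9]=[CH:8][S:3](=O)(Cc1ccccc1)=[O:1]`. The step drawn here, read from left to right, is a [2,3] rearrangement of a propargyl sulfinate to an allenyl sulfone. In the sulfinate `[CH:8]#[C:9][C:4](C)(C)[O:1][S@@:3](=O)Cc1ccccc1`, C4 carries no hydrogen and binds O1, the two methyl groups and C9 of the alkyne. C9 is triple-bonded to the terminal carbon C8, which bears one hydrogen. O1 links C4 to S3. S3 has three neighbours: O1, an unlabelled oxygen drawn with a double bond, and the methylene carbon of the benzyl group. S3 is also a stereocentre, with its configuration drawn. In the sulfone `C[C:4](C)=[C:9]=[CH:8][S:3](=O)(=[O:1])Cc1ccccc1`, S3 has four neighbours and no drawn configuration, and two oxygen atoms are double-bonded to it. One bond forms, C8-S3, and one breaks, C4-O1. The new bond joins sulfur to the alkyne terminus C8, and C4 loses its only bond to oxygen. C9-C4 rises to a double bond. O1-S3 rises to a double bond as well. C8-C9 drops from a triple to a double bond, and C9 stands between two double bonds, one to C4 and one to C8. At the saddle point, the reacting atoms C4, O1, S3, C8 and C9 form a ring of five atoms. Each barrier stands above the reactant at its lowest located minimum; a solvent model enters by single points alone, on the geometries optimised in the gas phase; every barrier here is an electronic energy at B3LYP-D3(BJ)/def2-SVP. This step has a barrier of 29.2 kcal/mol in the gas phase and one of 27.9 kcal/mol in a conductor-like polarizable continuum model of acetonitrile; that makes a shift of -1.3 kcal/mol. With 85 steps of this class counted, the median shift of the barrier is -1.9 kcal/mol; eight of ten lie between -3.0 kcal/mol and -1.3 kcal/mol; this step, itself not counted, lies at the upper edge of that span. With a further step of the class in view, the barrier in the gas phase less 1.9 kcal/mol serves as the estimate of the one in the conductor-like model of acetonitrile, plus or minus 1.1 kcal/mol, the span's greatest distance from the median; the margin tells how well the one medium's barrier can stand in for the other's, nothing on the continuum model's accuracy; the margin of this class is larger than half of its median shift (1.1 kcal/mol against 1.9 kcal/mol): in eight of ten counted steps the barrier shifts the same way, by -3.0 kcal/mol at one end and -1.3 kcal/mol at the other, so the class gives the direction and not the size. For the step at hand, 29.2 kcal/mol less 1.9 kcal/mol gives 27.3 kcal/mol, and the calculation in the conductor-like model of acetonitrile has 27.9 kcal/mol, and that leaves 0.6 kcal/mol, inside the margin; without the 1.9 kcal/mol of the rule the gap is 1.3 kcal/mol.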